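What barrier does the step `C[C:3]1([C:4](=O)O)C[CH:2]1N>>C[C:3]1=[C:2](N)C1.O=[CH:4]O` have in two kinds of calculation on one set of geometries, does it stand with its class, and what is to be allowed for on a next step of that class? On the reactant `C[C:3]1([C:4](=O)O)C[CH:2]1N`, a cyclopropane, C3 bears a methyl group and a carboxylic acid group whose carbon is C4, its ring neighbour C2 bears an amino group and H2, and the third ring atom, a methylene carbon, is bonded to both. Sorted by what happens to the bonds, this step stands with steps that start from one molecule, from two public data sets, recomputed alike, in which likewise a carbon-hydrogen bond forms, a carbon-carbon bond breaks, a carbon-hydrogen bond breaks and a carbon-carbon single bond becomes a double bond. For the class it counts which bonds change and which of them share an atom, nothing else in the molecule; no member has more than 10 non-hydrogen atoms. H2 passes from one carbon to another: the C2-H2 bond breaks and C4-H2 forms. C3-C4 breaks, which parts the carboxylic acid carbon, with both its oxygens, from the ring. At the saddle point the reacting atoms C2, C3, C4 and H2 form a ring of four atoms. The product `C[C:3]1=[C:2](N)C1` is a cyclopropene: C3-C2 rises to a double bond, C3 now bears the methyl group as its one substituent, and C2 bears the amino group as its one substituent. The second product, `O=[CH:4]O`, is formic acid, in which C4 now bears the former H2, a doubly bonded oxygen and a hydroxyl group. Geometries from B3LYP-D3(BJ)/def2-SVP; on them electronic energies in the gas phase, barriers from the minimum at the reactant end of the path. From B3LYP/def2-SVP to B3LYP-D3(BJ)/def2-SVP this step's barrier goes from 90.3 kcal/mol to 90.4 kcal/mol: by +0.1 kcal/mol. Its class, 309 steps computed alike, has a median of -0.2 kcal/mol for that change, with eight of ten from -0.6 kcal/mol to +0.3 kcal/mol: this step lies inside that span. The class's median move is small, -0.2 kcal/mol, so it is the allowance that counts; for a next step of this class computed alike, add the class's median to its barrier at B3LYP/def2-SVP and allow 0.5 kcal/mol either way for the barrier at B3LYP-D3(BJ)/def2-SVP: it held in eight of ten or more of these steps. If nothing is added, this step's barrier at B3LYP/def2-SVP is 0.1 kcal/mol off the one at B3LYP-D3(BJ)/def2-SVP; once the median is added the distance is 0.3 kcal/mol (the sum: 90.1 kcal/mol): within the allowance; for this one step adding the median widens the miss. The 309 steps counted include this step.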